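The groups at the reacting atoms can be read from the structures as drawn in `C/[N+:9]([CH2-:2])=[CH:6]\C#N.FC(F)(F)[CH:3]=[CH2:5]>>C[N:9]1[CH2:2][C@H:3](C(F)(F)F)[CH2:5][C@@H:6]1C#N`: a cyano group sits on C6, a methyl group on N9 and a trifluoromethyl group on C3, while C2 and C5 are methylene ends with two hydrogens each and no further substituent. One partner, `[CH2-:2]/[N+:9](C)=[CH:6]/C#N`, has its reacting core in the three atoms C2, N9 and C6. N9 stands in the middle of that chain and carries the formal positive charge, C2 carries the formal negative charge, and C6, with one hydrogen and the cyano group, is drawn doubly bonded to N9. The other partner, `[CH2:5]=[CH:3]C(F)(F)F`, has a single carbon-carbon double bond, C5-C3, between the methylene end C5 and C3, which holds one hydrogen and the trifluoromethyl group. As drawn, from left to right, this step is a 1,3-dipolar cycloaddition of an azomethine ylide to an alkene.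

Two bonds form in this step. C6-C5 forms between the cyano-bearing carbon of the ylide and the methylene end of the alkene. C2-C3 forms between the methylene end of the ylide and the carbon that holds the trifluoromethyl group. C5-C3 drops to a single bond, and the double bond drawn from N9 to C6 is a single bond in the product, where neither formal charge remains. Every atom of both partners appears in the product, and no bond is drawn as breaking. The product, `C[N:9]1[CH2:2][C@H:3](C(F)(F)F)[CH2:5][C@@H:6]1C#N`, contains a saturated five-membered ring with one nitrogen. Going round that ring from the nitrogen, the atoms read N9, C2, C3, C5, C6. The substituents stay where they stood: the methyl group on N9, the trifluoromethyl group on C3 and the cyano group on C6, with the methylene C5 between the two carbons that bear substituents. C3 and C6 are drawn as stereocentres in the product, each with one hydrogen. The transition state of this step has the endo shape.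

Energies are electronic, at B3LYP-D3(BJ)/def2-SVP in the gas phase, counted from the complex of the two partners; how far a bond has come means the share made of its change in Wiberg bond order between the path's two ends. The step has a barrier of 2.5 kcal/mol and a reaction energy of -48.4 kcal/mol. At the saddle point C6-C5 measures 2.42 Å (bond order 0.26) and C2-C3 measures 2.44 Å (bond order 0.24). The 258 steps of its class, computed alike, have a median of 27% for how far the two forming bonds have come at the saddle point, and eight of ten lie between 20% and 30%; here it is 23% on the mean: this step lies inside that span. Halved at the median of their reaction energies, -43.0 kcal/mol, these steps show a median of 26% at the saddle points of the more downhill half and of 27% in the other half: within a point of each other: in this class the two halves do not part; this step is of the more downhill half. Its class beside two others computed alike, in the order of their median reaction energies; each gives that median and the median of how far the bonds have come at the saddle points: this step's class, 258 steps: -43.0 kcal/mol, 27%; a rearrangement of an isocyanide to a nitrile, 195 steps: -19.3 kcal/mol, 61%; a cheletropic loss of carbon monoxide from a cyclic ketone to a diene, 333 steps: +28.4 kcal/mol, 58%. Within 7 points of the median of this step's class: there lie eight of ten or more of its steps, and so much a next step of the class has to allow for. For steps of this kind the more reliable ωB97M-V/def2-TZVP puts the reaction energy about 9 kcal/mol lower than B3LYP-D3(BJ)/def2-SVP does, which would make it about -57 kcal/mol for this step. At ωB97M-V/def2-TZVP the median reaction energy for this step's class would be about -52 kcal/mol in place of -43.0 kcal/mol.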